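Student: When people quote "the barrier" of one step, which number do they mean, and how many numbers are there to choose from?

Tutor: Let us take a real case and begin with the drawing: `FC(F)/[C:2](=[O+:8]/[O-:5])[CH:1](F)F>>FC(F)[C:2]([O:8][OH:5])=[C:1](F)F`. On the left, C2 carries two difluoromethyl groups, and one of them is built on C1, which holds two fluorines and H1. C2 also has a double bond to O8, which bears a formal positive charge, and O8 is joined to O5, which bears a formal negative charge. On the right, the former H1 stands on O5. The H1-C1 bond breaks, the H1-O5 bond forms, C1-C2 rises to a double bond and C2-O8 drops to a single bond. As drawn, from left to right, this step is a 1,4-shift of a hydrogen from the syn alkyl group of a carbonyl oxide to its end oxygen.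

Now the open questions. How high is the saddle point of this shift? How does that height move from one kind of energy to the next? From which point is it counted? And where does the step lead?

We need a convention before any number: the level is ωB97M-V/def2-TZVP//B3LYP-D3(BJ)/def2-SVP in the gas phase, the energies are given in electronic energy and a barrier is counted from the reactant at its lowest located minimum, unless something else is named. On that footing, the calculation places the saddle point at a 24.4 kcal/mol barrier above the reactant at its lowest located minimum, in electronic energy at ωB97M-V/def2-TZVP//B3LYP-D3(BJ)/def2-SVP in the gas phase.

Next come the vibrations. Zero-point energy is the vibrational energy that a molecule keeps even in its lowest vibrational state. Once this term is included, the step has a 21.3 kcal/mol barrier above the reactant at its lowest located minimum, in electronic energy with zero-point energy at ωB97M-V/def2-TZVP//B3LYP-D3(BJ)/def2-SVP in the gas phase. Enthalpy is the next kind, with a 21.0 kcal/mol barrier above the reactant at its lowest located minimum, in enthalpy at ωB97M-V/def2-TZVP//B3LYP-D3(BJ)/def2-SVP in the gas phase. Free energy then brings a 21.9 kcal/mol barrier above the reactant at its lowest located minimum, in free energy (harmonic, 1 atm) at ωB97M-V/def2-TZVP//B3LYP-D3(BJ)/def2-SVP in the gas phase. The treatment of the low modes comes after that, and here the step has a 21.7 kcal/mol barrier above the reactant at its lowest located minimum, in free energy (low modes after Grimme, 1 atm) at ωB97M-V/def2-TZVP//B3LYP-D3(BJ)/def2-SVP in the gas phase. The standard state is the last choice on our way. One option is a 21.9 kcal/mol barrier above the reactant at its lowest located minimum, in free energy (harmonic, 1 M) at ωB97M-V/def2-TZVP//B3LYP-D3(BJ)/def2-SVP in the gas phase. The other is a 21.7 kcal/mol barrier above the reactant at its lowest located minimum, in free energy (low modes after Grimme, 1 M) at ωB97M-V/def2-TZVP//B3LYP-D3(BJ)/def2-SVP in the gas phase.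

What about the starting point? Each barrier so far uses the zero named in our convention. The path also has a minimum of its own at its reactant end, and the count from there comes to a 24.4 kcal/mol barrier above the minimum at the reactant end of the path, in electronic energy at ωB97M-V/def2-TZVP//B3LYP-D3(BJ)/def2-SVP in the gas phase.

Where does the step lead? The step has a -27.5 kcal/mol reaction energy between the minima at the two ends of the path, in electronic energy at ωB97M-V/def2-TZVP//B3LYP-D3(BJ)/def2-SVP in the gas phase. It shows a -24.3 kcal/mol reaction energy between the minima at the two ends of the path, in electronic energy at B3LYP-D3(BJ)/def2-SVP in the gas phase.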